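Which bonds change in this step, and what does its barrier come to in two kinds of calculation?

Start from the drawing, `N#C[C:1](=[O:8])[CH2:2][OH:7]>>N#C[C@H:1]([OH:8])[CH:2]=[O:7]`: the carbonyl carbon C1 carries the cyano group and is double-bonded to O8, and its neighbour C2 bears the hydroxyl group O7-H7, the hydrogen H2 and one further hydrogen. This step is classed by the bonds that change in it: a carbon-hydrogen bond forms, a hydrogen-oxygen bond forms, a carbon-hydrogen bond breaks, a hydrogen-oxygen bond breaks, a carbon-oxygen single bond becomes a double bond and a carbon-oxygen double bond becomes a single bond; the other members are steps that start from one molecule, taken from two public data sets and computed anew, that share this pattern. Of a structure only the changing bonds, and which of them have an atom in common, decide on membership; 10 non-hydrogen atoms is the largest member's size.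

Two hydrogens change partners, and each starts at the C2 end of the molecule: H2 sits on C2 itself, and H7 sits on O7, the oxygen attached to C2. Their new partners are at the C1 end. C2-H2 breaks and C1-H2 forms. O7-H7 breaks and O8-H7 forms. C1-O8 drops to a single bond, and O7-C2 rises to a double bond. At the saddle point the reacting atoms form a ring of six atoms, running C1, H2, C2, O7, H7, O8. The product is an aldehyde with C2 as its carbonyl carbon and O7 as its oxygen. Its neighbour C1, which had three partners in the reactant, now has four: the former H2, the new hydroxyl oxygen O8, the cyano group and C2. That makes C1 a stereocentre, drawn as one configuration.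

Counted from the minimum at the reactant end of the path: electronic energies, gas phase, geometries from B3LYP-D3(BJ)/def2-SVP throughout. At B3LYP-D3(BJ)/def2-SVP this step's barrier is 43.9 kcal/mol, at ωB97M-V/def2-TZVP 47.8 kcal/mol: a move by +3.9 kcal/mol. Over 80 steps of the class, computed alike, that change has a median of +3.2 kcal/mol; its middle eight tenths run from +1.9 kcal/mol to +5.4 kcal/mol: this step lies inside that span. To estimate the barrier at ωB97M-V/def2-TZVP of a next step computed alike, take its barrier at B3LYP-D3(BJ)/def2-SVP, add the median of the class and keep 2.2 kcal/mol as allowance; eight of ten or more of the counted steps lay inside. This step itself: 43.9 kcal/mol at B3LYP-D3(BJ)/def2-SVP against 47.8 kcal/mol at ωB97M-V/def2-TZVP, 3.9 kcal/mol apart; with the median added 47.1 kcal/mol, 0.7 kcal/mol apart: within the allowance. This step is itself among the 80 steps counted.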